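`[H]/[N:6]=[C:7](\N)[CH2:5][CH:8](C)[CH2:4]O`

Bonds to track in this one: N6-H4, C4-H4 and C8-C5, all in `[H]/[N:6]=[C:7](\N)[CH2:5][CH:8](C)[CH2:4]O>>N[C:7]([NH2:6])=[CH2:5].C/[CH:8]=[CH:4]\O`. Its class: steps of two public data sets, computed anew, in which bonds between the same elements form, break and change their order in the same pattern.

Reactant first, for my own later use. `[H]/[N:6]=[C:7](\N)[CH2:5][CH:8](C)[CH2:4]O` is a single open chain with an amidine group at one end and a primary alcohol at the other, and nothing in it carries a formal charge. C7 is the amidine carbon: it holds N6 by a double bond, N6 has one hydrogen of its own, and C7 also carries an unlabelled amino group. From C7 the chain runs to C5, a methylene carbon with two hydrogens, then to C8, which has one hydrogen and a methyl group, and then to C4. C4 carries the hydroxyl group, one further hydrogen, and H4, the hydrogen that has to travel.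

Now the changes, as drawn. One bond forms and two break. N6-H4 forms and C4-H4 breaks, which takes H4 from carbon to nitrogen. C8-C5 breaks, and the chain comes apart into two molecules. On the nitrogen side, C7-N6 drops to a single bond and C7-C5 rises to a double bond. C7 now bears two amino groups, one of them N6 with the former H4 on it, and C5 is a terminal methylene carbon. That molecule is `[CH2:5]=[C:7](N)[NH2:6]`. On the oxygen side, C4-C8 rises to a double bond, with the methyl group on C8 and the hydroxyl group on C4 drawn on the same side. That molecule is the enol `C/[CH:8]=[CH:4]\O`. At the saddle point the reacting atoms N6, C7, C5, C8, C4 and H4 form a ring of six atoms.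

On geometries from B3LYP-D3(BJ)/def2-SVP throughout: electronic energies in the gas phase, with barriers from the minimum at the reactant end of the path. Between B3LYP/def2-SVP and B3LYP-D3(BJ)/def2-SVP this step's barrier moves by -0.3 kcal/mol: from 63.4 kcal/mol to 63.1 kcal/mol. Eight of ten of the 41 steps of its class computed alike show a move between -1.3 kcal/mol and -0.3 kcal/mol, with a median of -0.8 kcal/mol: this step lies at the upper edge of that span. What to allow for on a next step of this class computed alike: 0.5 kcal/mol around the barrier at B3LYP/def2-SVP with the class's median added, as in eight of ten or more of these steps. This step's own sum, 62.6 kcal/mol, misses its barrier at B3LYP-D3(BJ)/def2-SVP by 0.5 kcal/mol: within the allowance; with nothing added the two barriers lie 0.3 kcal/mol apart; this step is itself among the 41 steps counted.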